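`COC(=O)[C:1]#[N+:7][N-:8]C.CO/[CH:5]=[CH:3]/C`

I start with the ring of five reacting atoms at the saddle point: C1, N7, N8, C3 and C5. Here is the step as drawn: `COC(=O)[C:1]#[N+:7][N-:8]C.CO/[CH:5]=[CH:3]/C>>COC(=O)[C:1]1=[N:7][N:8](C)[C@H:3](C)[C@H:5]1OC`. As drawn, from left to right, this step is a 1,3-dipolar cycloaddition of a nitrile imine to an alkene.

Now I read the atoms. C1 carries the ester group. N8 carries a methyl group. N7 stands between them, joined to both. In the other molecule, C5 carries the methoxy group and C3 carries a methyl group, with a double bond between them. Two bonds form: C1-C5 and N8-C3. C5-C3 drops to a single bond. C1-N7 is drawn triple on the left and double on the right. The drawn product is a ring of five atoms.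

The saddle point and the minima on both sides were optimised at B3LYP-D3(BJ)/def2-SVP, in gas phase. Every other level here is a single point on those structures. So my questions are plain. How high is the barrier at the level of the geometry? How far does that number differ at each other level? What happens to the reaction energy from level to level?

I settle the terms before any number: unless something else is named, barriers are counted from the separated molecules and given in electronic energy, in the gas phase, at B3LYP-D3(BJ)/def2-SVP.

I take the shifts before the barriers, one basis set after another, then the other functional. B3LYP-D3(BJ)/6-31G(d) comes up next. In the calculation, set against B3LYP-D3(BJ)/def2-SVP, B3LYP-D3(BJ)/6-31G(d)//B3LYP-D3(BJ)/def2-SVP moves the barrier, counted from the separated molecules, by 0.8 kcal/mol: the two values count as about the same; both barriers are in electronic energy in the gas phase. I move on to B3LYP-D3(BJ)/def2-TZVP. Computed on the same structures, set against B3LYP-D3(BJ)/def2-SVP, B3LYP-D3(BJ)/def2-TZVP//B3LYP-D3(BJ)/def2-SVP raises the barrier, counted from the separated molecules, by 3.1 kcal/mol; both barriers are in electronic energy in the gas phase. One level remains: ωB97M-V/def2-TZVP. In this single point, set against B3LYP-D3(BJ)/def2-SVP, ωB97M-V/def2-TZVP//B3LYP-D3(BJ)/def2-SVP raises the barrier, counted from the separated molecules, by 5.2 kcal/mol; both barriers are in electronic energy in the gas phase.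

Now I write down the barriers themselves, in that same order. In the calculation, keeping the structures of the saddle point and of the minima on both sides as B3LYP-D3(BJ)/def2-SVP gave them, the barrier in electronic energy above the separated molecules in the gas phase is 4.8 kcal/mol at B3LYP-D3(BJ)/def2-SVP, 4.0 kcal/mol at B3LYP-D3(BJ)/6-31G(d), 7.9 kcal/mol at B3LYP-D3(BJ)/def2-TZVP and 10.0 kcal/mol at ωB97M-V/def2-TZVP.

The two sides of the step remain, the separate reactants and the closed ring. I begin again at the level of the geometry. The calculation assigns the step a reaction energy of -64.6 kcal/mol in electronic energy between the separate, relaxed molecules of the two sides at B3LYP-D3(BJ)/def2-SVP in the gas phase. Next comes a reaction energy of -64.9 kcal/mol in electronic energy between the separate, relaxed molecules of the two sides at B3LYP-D3(BJ)/6-31G(d)//B3LYP-D3(BJ)/def2-SVP in the gas phase. Then I write down a reaction energy of -57.0 kcal/mol in electronic energy between the separate, relaxed molecules of the two sides at B3LYP-D3(BJ)/def2-TZVP//B3LYP-D3(BJ)/def2-SVP in the gas phase. I finish with a reaction energy of -68.7 kcal/mol in electronic energy between the separate, relaxed molecules of the two sides at ωB97M-V/def2-TZVP//B3LYP-D3(BJ)/def2-SVP in the gas phase.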